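Put yourself where the forecaster stood. It had the structures and the list of bonds that change, and it had no number of the calculation. You can start from the same drawing: `CC(=O)N(C)[C:6](=[CH2:9])[CH2:5][O:2][C:1]#[N:3]>>CC(=O)N(C)[C:6]([CH2:9][N:3]=[C:1]=[O:2])=[CH2:5]`. What can you read off it? On the left, C5 carries O2, and O2 carries the cyano carbon C1, which is triple-bonded to N3. C5 is joined to C6, and C6 has a double bond to the terminal carbon C9. C6 also bears a nitrogen that carries a methyl group and an acetyl group.

The step drawn here, read from left to right, is a [3,3]-sigmatropic rearrangement of an allylic cyanate or thiocyanate to an isocyanate or isothiocyanate.

Which bonds have to change? N3-C9 forms and O2-C5 breaks. C6-C9 drops to a single bond, while C5-C6 rises to a double bond. At the other end of the array, C1-O2 rises to a double bond and N3-C1 drops to a double bond. The ring of the transition state holds six atoms: O2, C1, N3, C9, C6 and C5.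

What did the forecaster make of this? The forecaster reasoned that the isocyanate group would be a much more comfortable arrangement than the cyanate group. It concluded that the transition state should lie early, toward the reactant side. The breaking carbon-oxygen bond should be only moderately stretched, and the forming nitrogen-carbon bond should still be long. The forecaster assumed that the same step without the amino group would already be easy. It reasoned that the nitrogen on C6 would donate into the allyl system and would take the barrier down from there. From these thoughts it guessed one barrier and one length for each of the two bonds.

Now turn to the calculation, and take the forming bond, which ends as N3-C9 measuring 1.45 Å at the product end of the path. The saddle point shows N3-C9 measuring 2.40 Å at the transition state, and the forecast of 2.30 Å for N3-C9 was 0.10 Å too short, which counts as a hit.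

What about the breaking bond? It starts out as O2-C5 measuring 1.47 Å at the reactant end of the path. At the saddle point you find O2-C5 measuring 2.08 Å at the transition state, and the forecast of 1.95 Å for O2-C5 was 0.13 Å too short, which counts as a hit.

Lengths are one measure, and the look of the transition state needs another. Here by bond order is meant the Wiberg bond order in the IAO basis, by charge the IAO charge, at B3LYP-D3(BJ)/def2-SVP. The saddle point has N3-C9 with a bond order of 0.19 at the transition state and O2-C5 with a bond order of 0.32. The cyanate end of the ring shows C1-O2 with a bond order of 1.55 and N3-C1 with a bond order of 2.35. In the carbon chain you see C5-C6 with a bond order of 1.35 and C6-C9 with a bond order of 1.52. Put on a common scale, N3-C9 stands at 20% of its change in bond order, and O2-C5 stands at 63% of its change in bond order. The two forming and breaking bonds have made 41% of their change in bond order on average. The blind forecast that the transition state would be early does not hold: the saddle point is central. Along the path the bonds change in one stage, and along the path N3-C9 lags behind O2-C5.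

How high is the climb, then? Unless something else is named, an energy here is an enthalpy at ωB97X-D/def2-TZVP on geometries from B3LYP-D3(BJ)/def2-SVP in the gas phase and a barrier is counted from the reactant at its lowest located minimum. For the whole step the calculation has a -29.3 kcal/mol reaction energy at ωB97X-D/def2-TZVP//B3LYP-D3(BJ)/def2-SVP in the gas phase, in enthalpy, between the reactant and the product, each at its lowest located minimum. As for the saddle point, in the calculation keeping the structures of the saddle point and of the minima on both sides as B3LYP-D3(BJ)/def2-SVP gave them, the barrier in enthalpy above the reactant at its lowest located minimum in the gas phase is 15.8 kcal/mol at B3LYP-D3(BJ)/def2-SVP, 22.4 kcal/mol at M06-2X/6-311+G(d,p), 22.1 kcal/mol at M06-2X/def2-TZVP, 19.4 kcal/mol at ωB97M-V/def2-TZVP and 19.0 kcal/mol at ωB97X-D/def2-TZVP. The blind forecast of 20.0 kcal/mol for the barrier in enthalpy above the reactant at its lowest located minimum at ωB97X-D/def2-TZVP//B3LYP-D3(BJ)/def2-SVP in the gas phase was 1.0 kcal/mol too high, which counts as a hit.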